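Question: in `CN(C)C(=O)C[C:4](C)([CH3:9])[N+:6](=[O:8])[O-:2]>>CN(C)C(=O)C[C:4](C)=[CH2:9].[N:6](=[O:8])[OH:2]`, with H9-O2 to be made and C9-H9 and C4-N6 to be broken, how large is the barrier of the step, and what margin goes with it on a further step of its class?

As drawn, from left to right, this step is a five-centre loss of nitrous acid from a nitroalkane.

The reactant `CN(C)C(=O)C[C:4](C)([CH3:9])[N+:6](=[O:8])[O-:2]` is one overall neutral molecule, a nitro compound with a dimethylamide group at the end of its chain. C4 carries no hydrogen: it bears the nitro group through C4-N6, the methyl carbon C9, a second methyl group, and a methylene group that joins it to the amide carbonyl carbon. H9 is one of the three hydrogens on C9. N6 carries a formal positive charge and O2 a formal negative charge, and O8 is drawn with a double bond to N6. H9, C9, C4, N6 and O2 are the reacting atoms, joined in that order as a chain. In the products, C4-C9 rises to a double bond and C9 is a terminal methylene carbon. O2 now bears the former H9, and N6 has no bond to carbon.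

The class here is one where one molecule passes through the saddle point; the barriers stand above the reactant at its lowest located minimum, and B3LYP-D3(BJ)/def2-SVP, gas phase, supplied energies, geometries and harmonic frequencies. A barrier with zero-point energy is the electronic barrier plus the change in the energy that vibrations retain at absolute zero. This step's barrier goes from 41.9 kcal/mol in electronic energy to 36.8 kcal/mol with zero-point energy: by -5.1 kcal/mol. The median of the corrections over 94 counted steps of this class is -5.3 kcal/mol; between -5.5 kcal/mol and -4.9 kcal/mol lie four of five; the step told here lies inside that range. Once 5.3 kcal/mol was taken off, the electronic barrier came within the margin, 0.4 kcal/mol, of the barrier with zero-point energy in at least four of five counted steps; estimate a further step likewise. Checked on this step itself: 36.6 kcal/mol from the rule, 36.8 kcal/mol from the calculation, a distance of 0.2 kcal/mol, inside the margin.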